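`CC[S:6]([CH2:9][CH3:7])=[N:4]C(=O)c1ccncc1`

Two ethyl groups sit on the sulfur S6, and a carbonyl group carrying a pyridine ring sits on the nitrogen N4, in the step as drawn: `CC[S:6]([CH2:9][CH3:7])=[N:4]C(=O)c1ccncc1>>[CH2:7]=[CH2:9].CC[S:6][NH:4]C(=O)c1ccncc1`. The step drawn here, read from left to right, is a syn elimination of a sulfilimine over five centres, the nitrogen taking the beta hydrogen, giving an alkene and a sulfenamide. The left side is a single molecule, `CC[S:6]([CH2:9][CH3:7])=[N:4]C(=O)c1ccncc1`, with S6 and N4 joined by a double bond. One ethyl group does all the work: C9 is its carbon on sulfur, C7 is its methyl carbon, and H7 is one of the three hydrogens on C7. Those two carbons have no substituents besides hydrogen and the sulfur. Counting along the chain, the five atoms in play are N4, S6, C9, C7 and H7. The right side holds two molecules. One is ethene, `[CH2:7]=[CH2:9]`, built from C7 and C9. The other is the sulfenamide `CC[S:6][NH:4]C(=O)c1ccncc1`, which holds S6, N4 and H7. One bond is new on the product side: H7-N4, which puts a hydrogen on the nitrogen. Two bonds are gone: H7-C7, which took that hydrogen from the methyl carbon, and C9-S6, which cut the ethene unit off from sulfur. C7-C9 rises to a double bond. The sulfur-nitrogen bond is drawn double on the left and single on the right, and S6 ends with one carbon group where it began with two. A single level serves throughout, B3LYP-D3(BJ)/def2-SVP in the gas phase, for geometries and harmonic frequencies too; in this class one molecule becomes two; a reaction energy here is the product side's energy less the reactant side's, taken between the separate, relaxed molecules of the two sides. A correction of -2.6 kcal/mol leads from this step's reaction energy of 3.0 kcal/mol in electronic energy to 0.4 kcal/mol with zero-point energy. The correction is a change in zero-point energy, the energy that every vibration keeps even at absolute zero: one molecule ends as two, so some vibrations have turned into free motion, and the product side holds less zero-point energy. For the 8,900 computed steps of whatever class in which one molecule becomes two, the largest with 27 non-hydrogen atoms, the median of the corrections is -3.7 kcal/mol and four in five fall between -5.0 kcal/mol and -2.4 kcal/mol; for a step whose class is not counted, that gives the rule by the count of molecules: electronic reaction energy less 3.7 kcal/mol, margin 1.3 kcal/mol. Within the class, over 95 counted steps, the correction has its median at -2.6 kcal/mol; -3.0 kcal/mol to -2.3 kcal/mol holds four of five; the step told here stands inside that range. On a further step of the class the estimate of the reaction energy with zero-point energy is its electronic reaction energy less 2.6 kcal/mol, with a margin of 0.4 kcal/mol, that range's farthest reach from its median, which covers at least four in five of the counted steps; such a margin covers the correction alone and says nothing of how accurate either reaction energy is. For this step the estimate by the count of molecules is -0.7 kcal/mol, the computed value 0.4 kcal/mol: 1.1 kcal/mol away, inside the count's margin of 1.3 kcal/mol. The class's rule on this step: 3.0 kcal/mol less 2.6 kcal/mol gives 0.4 kcal/mol, which is the computed value to the tenth; of the two the class's rule lands nearer.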